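The ketone carbonyl in the middle of this molecule has a cyano group on one side and a second carbonyl group on the other: `N#[C:6][C:3](=[O:9])[C:1](=O)ON>>[O+:9]#[C-:3].N#[C:6][C:1](=O)ON`. A carbon-carbon bond forms, two carbon-carbon bonds break and a carbon-oxygen double bond becomes a triple bond: this pattern the step shares with the other members of its class, steps that start from one molecule, all from two public data sets, all recomputed at one level. Membership goes by the changing bonds and by which of them share an atom, not by what else the molecule bears; the largest member has 10 non-hydrogen atoms.

The reactant, `N#[C:6][C:3](=[O:9])[C:1](=O)ON`, is a single neutral molecule with three carbons in a row: C6, C3 and C1. C6 is the cyano carbon, triply bonded to its nitrogen. C3 is the ketone carbon in the middle, double-bonded to O9 and single-bonded to C6 and to C1. C1 is the carbonyl carbon of an ester-like group. It carries one doubly bonded oxygen and one singly bonded oxygen, and that singly bonded oxygen bears an amino group. None of the three carbons carries a hydrogen.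

C3-C1 breaks and C3-C6 breaks, which strips C3 of both its carbon neighbours. C1-C6 forms, a new bond between the two carbons that flank C3 in the reactant. C3-O9 rises to a triple bond. At the saddle point C1, C3 and C6 form a three-membered ring, and O9 lies outside it. One molecule gives two: carbon monoxide, `[C-:3]#[O+:9]`, drawn with a negative charge on C3 and a positive charge on O9, and `N#[C:6][C:1](=O)ON`, in which C1 now bears the cyano group directly.

Measured from the minimum at the reactant end of the path, the two barriers share one level, B3LYP-D3(BJ)/def2-SVP, which also gave geometries and harmonic frequencies; the gas counts as ideal, 1 atm, 298.15 K; in this class one molecule passes through the saddle point. Zero-point energy, thermal enthalpy and entropy all change on the way up; the first two changes, and minus the temperature times the third, make the electronic barrier a free energy of activation. The electronic barrier of this step, 68.2 kcal/mol, becomes 64.9 kcal/mol in free energy: the correction amounts to -3.3 kcal/mol. -1.0 kcal/mol is the entropy term by itself: translation and nearly all rotation of the single molecule carry through to the saddle point unchanged. In the 36 steps counted for this class the median correction is -3.1 kcal/mol, four in five from -4.4 kcal/mol to -2.2 kcal/mol; this step's correction lies inside that range. For a further step of the class: its electronic barrier less 3.1 kcal/mol, margin 1.3 kcal/mol: enough in at least four of five counted steps. Checked on this step itself: 65.1 kcal/mol from the rule, 64.9 kcal/mol from the calculation, a distance of 0.2 kcal/mol, inside the margin.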